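The bonds to be made in `O=[C:8]=[CH:6]c1cccs1.Fc1cc(F)cc([CH:7]=[O:5])c1>>O=[C:8]1[C@H:6](c2cccs2)[C@H:7](c2cc(F)cc(F)c2)[O:5]1` are C6-C7 and C8-O5. None has to be broken outright: C6-C8 drops to a single bond, and C7-O5 drops to a single bond.

Which atoms carry these bonds? In the ketene `O=[C:8]=[CH:6]c1cccs1`, C8 is the carbon between C6 and an unlabelled oxygen, double-bonded to both. C6 holds one hydrogen and a thiophene ring, attached through the ring carbon next to sulfur. In the aldehyde `[O:5]=[CH:7]c1cc(F)cc(F)c1`, C7 holds one hydrogen and is double-bonded to O5. C7 is also attached to a benzene ring with two fluorine atoms, each meta to that attachment.

What do these atoms become? The product `O=[C:8]1[O:5][C@@H:7](c2cc(F)cc(F)c2)[C@H:6]1c1cccs1` holds a four-membered ring with one oxygen in it, a lactone. Going round that ring from the carbonyl carbon, the atoms are C8, C6, C7 and O5. C8 keeps its unlabelled oxygen as the carbonyl group, and O5, once the aldehyde oxygen, is now the ring oxygen. C6 keeps its hydrogen and the thiophene ring, and C7 keeps its hydrogen and the fluorinated benzene ring, so the two rings stand on neighbouring carbons of the lactone. C6 and C7 are both stereocentres as drawn.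

Does anything leave? Every atom of the two reactants ends up in the product, so two molecules become one with no fragment lost. None of the three drawn structures has a formal charge.

How high is the saddle point between the two molecules and the lactone?

Energies are electronic, at B3LYP-D3(BJ)/def2-SVP; the barrier is counted from the complex of the two partners; each number in a solvent rests on single points at the gas-phase geometries and is set against the gas phase; 0.5 kcal/mol or less counts as about the same. The calculation finds a barrier of 18.8 kcal/mol in the gas phase for this step.

The conductor-like model lowers the barrier by 1.5 kcal/mol in acetonitrile and lowers it by 0.7 kcal/mol in toluene. SMD lowers the barrier by 1.8 kcal/mol in acetonitrile and lowers it by 0.7 kcal/mol in toluene. For each solvent the two continuum models, the conductor-like one and SMD, give barriers within 0.5 kcal/mol of each other.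

By charge is meant the IAO charge. The labelled atoms are C6 and C8 of the ketene and C7 and O5 of the aldehyde, and at them C6-C7 and C8-O5 form, and C6-C8 and C7-O5 each drop to a single bond. The labelled atoms bear 0.18 e less charge, whatever its sign, at the transition state than at the reactant end of the path. Take 100 steps computed alike whose labelled atoms bear over 0.10 e less charge, signs aside, at the transition state: acetonitrile in the conductor-like model lowers the barrier in 31 of them, leaves it about the same in 36 and raises it in 33; this step is among the 31 with the lower barrier; in SMD acetonitrile lowers this step's barrier. With the geometries unchanged, a better level, ωB97M-V/def2-TZVP, gives this step a gas-phase barrier of 25.8 kcal/mol.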